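What barrier does the step `C1(=O)[C@H](c2ccccc2)N=C(S)[C@H]([C@H]2SCC(C)=C(N2)[C@](OCC(F)(F)F)([O-:6])[NH2+:1]CCC)N1.c1ccc[c:4](=[O:8])[nH:5]1>>c1c([C@@H]2N=C(S)[C@H]([C@@H]3NC([C@@]([OH:6])(OCC(F)(F)F)[NH:1]CCC)=C(C)CS3)NC2=O)cccc1.c1cc[n:5][c:4]([OH:8])c1` face, and how long are the bonds that form and break at the transition state?

The forecaster pictured the pyridone as a shuttle bridging the two charged ends of the substrate. The forecaster reasoned that the charge-separated substrate would be very high in energy in the gas phase. It reasoned that the driving force for neutralisation would be large. It judged that O6 would remain a strong base despite the trifluoroethoxy group. The ammonium was thought to be a strong acid held close by. The forecaster assumed that the two partners would be preorganised, so that little reorganisation would be needed. It expected zero-point and thermal effects to flatten the proton motions further. The forecaster concluded from all this that the step would be early and easy.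

The forecaster reasoned that the naked alkoxide would be the most demanding partner at the transition state. N5-H5 should therefore be strongly stretched there, with H5 near the midpoint between N5 and O6. It expected the loss of that proton to give the pyridone anionic character and to make O8 more basic. That basicity should draw H1 from the ammonium. The forecaster thought the second transfer would be slightly less advanced, leaving H1 nearer N1 than O8.

Now the structures as drawn. The substrate has N1 with a formal positive charge and O6 with a formal negative charge, both attached to one tetrahedral carbon that also bears the trifluoroethoxy group. H1 is bonded to N1. The pyridone has H5 on N5 and O8 on C4. In the products the former H5 is bonded to O6 and the former H1 to O8, so N1-H1 and N5-H5 break while O6-H5 and H1-O8 form.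

As drawn, the step is a proton relay through 2-pyridone which converts a zwitterionic tetrahedral adduct into the neutral form.

Both geometries and energies were taken from OrbMol v2 (a neural network potential).

Counting starts at the starting minimum, with gas-phase free energy (low modes treated after Grimme, 1 atm and 298 K); at the reactant end the molecules form a single complex.

The computation finds a barrier of 3.7 kcal/mol. The blind forecast of 3.0 kcal/mol for the barrier was 0.7 kcal/mol too low. The start is one located arrangement of the partners, in one conformer, which need not be the lowest.

Next, the bonds. The reactant side shows an N1-H1 length of 1.04 Å in the path's first minimum and N5-H5 measuring 1.04 Å at the start of the path. The product side shows an O6-H5 distance of 0.99 Å in the path's last minimum and H1-O8 measuring 1.00 Å at the product end.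

GFN2-xTB gave the bond orders, of Wiberg's kind. Around H5, the saddle point has an O6-H5 bond order of 0.51 at the saddle point beside an N5-H5 bond order of 0.36. Around H1, it has an H1-O8 bond order of 0.22 beside an N1-H1 bond order of 0.66. The carbon-oxygen bond of the pyridone comes with an O8-C4 bond order of 1.39.

The optimised saddle point shows O6-H5 at 1.15 Å at the saddle and N1-H1 measuring 1.12 Å in the transition structure.

The bond from the ring nitrogen to H5 comes in with N5-H5 of length 1.36 Å in the transition state. The forecast of 1.35 Å for N5-H5 was 0.01 Å too short.

The new bond at O8 comes in with H1-O8 of length 1.45 Å at the transition state. The forecast of 1.45 Å for H1-O8 was right to the printed digit. The potential approximates ωB97M-V in def2-TZVPD. The energy of the saddle point was lowered by three tenths of a kcal/mol, to match DFT on related steps.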